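The drawing comes first: `C1CCC([C:2]2=[CH:5][CH2:9]O[CH2:4]2)C1>>C1CCC([c:2]2[cH:5][cH:9]o[cH:4]2)C1.[H][H]`. As drawn, from left to right, this step is a loss of dihydrogen from a five-membered ring (a 1,4-elimination across the ring). On seeing these structures the forecaster thought of one concerted event in which H4 and H9 would meet across the ring, while the ring would take on its product form.

The ring as drawn has five atoms: C2, C5, C9, the oxygen and C4. C2 carries the cyclopentyl group and is joined to C5 by the drawn double bond. C4 and C9 flank the oxygen, and each bears one of the departing hydrogens, H4 on C4 and H9 on C9. On the way to the product H4-C4 and C9-H9 break and H4-H9 forms. C4-C2 and C5-C9 gain double-bond character, and C2-C5 drops to a single bond.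

The forecaster reasoned that the cost would lie in stretching two strong carbon-hydrogen bonds before the contact between the hydrogens became bonding. It judged that the lone pair of the ring oxygen would bring the barrier down a little against an all-carbon ring. It assumed that the cyclopentyl group on C2 would be too remote to matter much. At the transition state each breaking carbon-hydrogen bond was expected to be stretched well beyond its normal length. The forming bond between the hydrogens should still be long at that point and clearly short of the final molecule. The forecaster concluded that the transition state would sit centrally between reactant and product.

The geometry of the two bonds that break is the place to begin. In the calculation the starting structure has H4-C4 at 1.11 Å at the reactant end of the path and C9-H9 at 1.11 Å. On the C4 side of the oxygen the stretched bond appears as H4-C4 at 1.51 Å at the transition state. The forecast of 1.45 Å for H4-C4 was 0.06 Å too short, which counts as a hit. On the C9 side the partner bond appears as C9-H9 at 1.51 Å. H4-C4 at the transition state, 1.51 Å, and C9-H9, 1.51 Å, are about the same. The contact between the departing hydrogens comes out as H4-H9 at 1.06 Å at the transition state. The forecast of 1.05 Å for H4-H9 was 0.01 Å too short, which counts as a hit. The departing hydrogen molecule has H4-H9 at 0.76 Å at the product end of the path.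

With the geometry in hand, the question turns to energy. Here energies are given in free energy (low modes after Grimme, 1 M) at ωB97M-V/def2-TZVP//B3LYP-D3(BJ)/def2-SVP in the gas phase, unless something else is named, and a barrier is counted from the reactant at its lowest located minimum. Comparing the two sides of the drawn reaction, the calculation yields a reaction energy of 2.0 kcal/mol in free energy (low modes after Grimme, 1 M) between the separate, relaxed molecules of the two sides at ωB97M-V/def2-TZVP//B3LYP-D3(BJ)/def2-SVP in the gas phase. For the climb to the saddle point it gives a 50.3 kcal/mol barrier in free energy (low modes after Grimme, 1 M) above the reactant at its lowest located minimum at ωB97M-V/def2-TZVP//B3LYP-D3(BJ)/def2-SVP in the gas phase. The blind forecast of 46.0 kcal/mol for the barrier in free energy (low modes after Grimme, 1 M) above the reactant at its lowest located minimum at ωB97M-V/def2-TZVP//B3LYP-D3(BJ)/def2-SVP in the gas phase was 4.3 kcal/mol too low.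

What remains is the make-up of the saddle point, and for that charges are IAO charges and bond orders are Wiberg bond orders in the IAO basis, at B3LYP-D3(BJ)/def2-SVP. The departing hydrogens can be followed through their charges. The calculation pairs H4 with a charge of 0.12 e at the reactant end of the path with H4 with a charge of 0.00 e at the transition state. The partner hydrogen appears as H9 with a charge of 0.12 e at the reactant end of the path and H9 with a charge of -0.01 e at the transition state. Their carbons are next, with C4 with a charge of -0.03 e at the reactant end of the path and C4 with a charge of 0.00 e at the transition state. The other carbon shows C9 with a charge of -0.03 e at the reactant end of the path and C9 with a charge of 0.01 e at the transition state.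

Among the bonds to hydrogen the calculation has an H4-C4 bond order of 0.46 and a C9-H9 bond order of 0.46. The bond order of H4-C4 at the transition state, 0.46, and that of C9-H9, 0.46, are about the same. The new bond between the hydrogens carries an H4-H9 bond order of 0.43 at the transition state. Around the ring the carbon framework shows a C4-C2 bond order of 1.22 and a C5-C9 bond order of 1.24, along with a C2-C5 bond order of 1.59.

Expressed as progress, H4-C4 stands at 50% of its change in bond order. C9-H9 stands at 50% of its change in bond order, and C9-H9 and H4-C4 are about equally far along at the transition state. H4-H9 stands at 43% of its change in bond order at the transition state. The three forming and breaking bonds have made 48% of their change in bond order on average, with a synchronicity of 0.95 at the transition state. Over the whole path, the path has a single stage, and along the path C9-H9 and H4-C4 change together. As for the position of the saddle point between its two ends, the blind forecast that the transition state would be central holds: the saddle point is central.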